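Start with the two partners as drawn, every bond still in place. One is diazomethane, `[CH2:1]=[N+:8]=[N-:7]`: a methylene carbon C1, then the central nitrogen N8 with a formal positive charge, then the terminal nitrogen N7 with a formal negative charge. The other is the unsaturated aldehyde `C/[CH:9]=[CH:6]/C=O`, whose carbon-carbon double bond joins C9 and C6. C9 carries the methyl group. C6 carries the aldehyde group.

The product is `C[C@H:9]1[CH2:1][N:8]=[N:7][C@@H:6]1C=O`, a five-membered ring. Reading round it, C9 is bonded to C1, C1 to N8, N8 is double-bonded to N7, N7 is bonded to C6, and C6 goes back to C9. Two bonds form, C1-C9 and N7-C6. In the drawing, C1-N8 drops to a single bond and C9-C6 drops to a single bond. At the transition state the reacting atoms form a ring of five atoms, and the aldehyde's carbonyl group there is s-cis to the reacting C9-C6 double bond.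

That leaves three things the drawings do not tell. Where on the path does the transition state lie? How high is it? Do the two new bonds change together, or one after the other?

Two conventions are needed for what comes next. For the energies, the level is B3LYP-D3(BJ)/def2-SVP in the gas phase and the energies are given in electronic energy, unless something else is named; a barrier is counted from the complex of the two partners. For the bonding, by bond order is meant the Wiberg bond order in the IAO basis, by charge the IAO charge.

Now walk the path from the reactant end, watching the two gaps that have to close, methylene carbon to C9 and terminal nitrogen to C6. Near the start of the stretch, at 2% of the stretch of the path in which the bonds change the electronic energy at B3LYP-D3(BJ)/def2-SVP in the gas phase is 5.2 kcal/mol above the complex of the two partners, with C1-C9 at 2.62 Å (bond order 0.08), N7-C6 at 2.79 Å (0.03).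

The next place to stop is the top of the energy profile. The same two distances and their bond orders are the things to read there, one set against the other. In the calculation, at 33% of that stretch the energy is 12.3 kcal/mol, with C1-C9 at 2.11 Å (bond order 0.42), N7-C6 at 2.54 Å (0.19).

This point is the saddle point itself, and its height is the barrier of the reaction. The optimised geometries give a 12.3 kcal/mol barrier in electronic energy above the complex of the two partners at B3LYP-D3(BJ)/def2-SVP in the gas phase. A second method, applied to the same geometries, yields a 14.1 kcal/mol barrier in electronic energy above the complex of the two partners at ωB97M-V/def2-TZVP//B3LYP-D3(BJ)/def2-SVP in the gas phase.

The question of sequence remains. It concerns the whole stretch from reactant end to product end and both new bonds of the ring. Followed all the way through, along the path C1-C9 changes before N7-C6.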